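In `C[C@@H:7]1[CH:4]=[C:5](Cl)[CH2:6][C:8]1=[O:3]>>C/[CH:7]=[CH:4]/[C:5](Cl)=[CH2:6].[C-:8]#[O+:3]`, a methyl group sits on C7 and a chlorine atom on C5. The step drawn here, read from left to right, is a cheletropic loss of carbon monoxide from a cyclic ketone to a diene. The reactant has a five-membered ring of C7, C4, C5, C6 and C8, in which the carbonyl carbon C8 bears O3 and is bonded to C7 and C6. C7 is a stereocentre carrying one hydrogen, C6 is a methylene carbon, and C4 carries one hydrogen and is joined to C5 by the ring double bond. C7-C8 and C6-C8 both break, and C8 leaves with O3 as carbon monoxide, in which C8-O3 is drawn as a triple bond. C7-C4 rises to a double bond, with the methyl group and C5 trans across it. C5-C6 rises to a double bond, and C4-C5 drops to a single bond. Every barrier is taken from the reactant at its lowest located minimum; all barriers rest on electronic energies from B3LYP-D3(BJ)/def2-SVP; the structures are the gas-phase ones throughout, and a solvent model is laid on them in single-point calculations. From the gas phase to a conductor-like polarizable continuum model of acetonitrile this step's barrier goes from 51.6 kcal/mol to 53.2 kcal/mol, and the shift is +1.6 kcal/mol. Taking the 453 counted steps of the class together, the barrier shifts by a median of +1.9 kcal/mol, in eight of ten steps by +1.0 kcal/mol to +2.4 kcal/mol; this step, itself counted, lies within that span. When a further step of the class is taken up, the barrier in the conductor-like model of acetonitrile is estimated as the one in the gas phase plus 1.9 kcal/mol; the margin on that is 0.9 kcal/mol, the span's greatest distance from the median; that margin is on the change of medium alone. Taking this step as the case, 51.6 kcal/mol plus 1.9 kcal/mol is 53.5 kcal/mol, and the calculation in the conductor-like model of acetonitrile has 53.2 kcal/mol, and that leaves 0.3 kcal/mol, inside the margin; with nothing added the gap would be 1.6 kcal/mol.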